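Let us start at the reactant end of the path, with the whole step written on the board: `ClC(Cl)(Cl)[C:6]([O:9][C@H:5](c1ccccn1)[CH:2]=[CH2:4])=[NH:3]>>ClC(Cl)(Cl)[C:6](=[O:9])[NH:3][CH2:4]/[CH:2]=[CH:5]/c1ccccn1`. As drawn, from left to right, this step is a [3,3]-sigmatropic rearrangement of an allylic imidate to an amide (the Overman type).

We read the left-hand side atom by atom. C5 is a stereocentre and carries O9, the pyridine ring, one hydrogen and the alkene carbon C2. C2 is doubly bonded to the terminal carbon C4. O9 is singly bonded to C6. C6 carries the trichloromethyl group and a double bond to N3, and N3 bears one hydrogen.

Now the right-hand side. N3 is attached to C4, and O9 has parted from C5, so one bond forms, N3-C4, and one breaks, O9-C5. The drawing asks for more than that pair. C6-O9 rises to a double bond, and N3-C6 drops to a single bond. At the other end of the chain, C5-C2 rises to a double bond, and C2-C4 drops to a single bond. C5 keeps the pyridine ring and is now an alkene carbon, and the trichloromethyl group stays on C6. The drawing tells us which bonds change; what it leaves open we ask along the path.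

We need a convention for the board: energies are given in electronic energy at B3LYP-D3(BJ)/def2-SVP in the gas phase, unless something else is named, and a barrier is counted from the minimum at the reactant end of the path. For the bonds, the bond orders are of Wiberg's kind, in the IAO basis.

The atoms to watch are N3 with C4, and O9 with C5. 1% into the stretch of the path in which the bonds change, the electronic energy at B3LYP-D3(BJ)/def2-SVP in the gas phase stands at 14.3 kcal/mol above the minimum at the reactant end of the path; N3-C4 is 2.73 Å long (bond order 0.03), O9-C5 is 1.52 Å long (0.81).

Where does the transition state lie? The transition state comes at 40% of the stretch of the path in which the bonds change. The calculation has N3, C6, O9, C5, C2 and C4 in a ring of six atoms there, a chair. For the climb to this saddle point the calculation gives a 25.0 kcal/mol barrier at B3LYP-D3(BJ)/def2-SVP in the gas phase, in electronic energy, above the minimum at the reactant end of the path. Beside it we write a 32.4 kcal/mol barrier at ωB97M-V/def2-TZVP//B3LYP-D3(BJ)/def2-SVP in the gas phase, in electronic energy, above the minimum at the reactant end of the path.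

Which of the two bonds has come further at the transition state? At the transition state, O9-C5 is further along than N3-C4.

Do N3-C4 and O9-C5 change together, or one after the other? Along the path O9-C5 changes before N3-C4. On the board, O9-C5 reaches half of its change at 32% of the stretch of the path in which the bonds change, and N3-C4 reaches half of its change at 62% of that stretch.

We go on past the saddle point. The bonds to read are again N3-C4 and O9-C5. 77% into the stretch of the path in which the bonds change, the electronic energy at B3LYP-D3(BJ)/def2-SVP in the gas phase stands at 12.6 kcal/mol above the minimum at the reactant end of the path; N3-C4 is 1.85 Å long (bond order 0.70), O9-C5 is 2.33 Å long (0.07). From the point at 77% of that stretch the energy has 38.2 kcal/mol yet to fall to the minimum at the product end of the path. The step as a whole has a reaction energy of -25.6 kcal/mol at B3LYP-D3(BJ)/def2-SVP in the gas phase, in electronic energy, between the minima at the two ends of the path.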